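What would somebody think on seeing `C=[CH:4]C` beside `[H]/N=[C:1](/C)[N:9](N)N`, with no number at hand? The forecaster pictured a four-centre exchange. It reasoned that a strong and non-acidic bond from a vinylic carbon to hydrogen would have to be cleaved with no catalyst to help. The barrier was therefore expected to be high. The forecaster thought that some relief should come from C1, which it judged electrophilic enough for the alkene to attack. It reasoned further that the two amino groups on N9 should weaken the bond to C1 and should leave N9 a lone pair to accept H4. Even with that relief, the forecaster expected the barrier to stay in the range it thought usual for four-centre exchanges. On the look of the transition state, the forecaster argued that the bonds traded on each side should be worth about the same, so that the saddle point would be central. For the migrating hydrogen it expected a partly moved atom: the bond to C4 should be stretched, and the contact to N9 should be clearly longer than a finished bond. The forecaster reasoned that both partial bonds to the hydrogen would be long because the angle at hydrogen should be far from linear.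

What do the drawn structures themselves fix? The labelled reaction is `C=[CH:4]C.[H]/N=[C:1](/C)[N:9](N)N>>[H]/N=[C:1](/C)[C:4](=C)C.N[NH:9]N`. C1-C4 forms and N9-H4 forms. C4-H4 breaks and N9-C1 breaks. The four reacting atoms make a ring of four at the transition state, and the products are `[H]/N=C(/C)C(=C)C` and `NNN`.

Before any number, one has to know whose numbers they are.

The RGD1 data set gives the saddle point and the energies: electronic energies at B3LYP-D3/TZVP in the gas phase, each side as the set optimised it, each molecule on its own. Ours, on the set's geometries, are the bond orders (Wiberg, IAO basis) and the IAO charges, at B3LYP-D3(BJ)/def2-SVP. The set assigned the saddle point to this reaction with a trained classifier, and it reports no path followed from it at a DFT level.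

Where does H4 sit at the saddle point? The optimised structure has C4-H4 measuring 1.75 Å at the transition state. The forecast of 1.35 Å for C4-H4 is 0.40 Å shorter than the calculated value. Then the other side of the same hydrogen, where the calculation finds N9-H4 measuring 1.10 Å. For this contact, the forecast of 1.40 Å for N9-H4 is 0.30 Å longer than the calculated value.

What of the two bonds among the heavy atoms? The same geometry shows C1-C4 measuring 2.30 Å and N9-C1 measuring 1.62 Å.

Lengths alone do not say how much bonding is left, and the bond orders speak to that question. For the two forming bonds, the bond order of N9-H4 at the transition state, 0.64, is larger than that of C1-C4, 0.28. For the two breaking bonds, the bond order of N9-C1 at the transition state, 0.73, is larger than that of C4-H4, 0.19.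

How far has each bond come between reactant and product? On the hydrogen transfer: C4-H4 has made 80% of its change in bond order at the transition state, and N9-H4 has made 70% of its change in bond order. On the heavy-atom exchange: C1-C4 has made 27% of its change in bond order, and N9-C1 has made 34% of its change in bond order. Set pair against pair, at the transition state, C4-H4 is further along than C1-C4, and at the transition state, N9-C1 is less advanced than N9-H4. One figure covers the whole ring: on average the four forming and breaking bonds stand at 53% of their change in bond order at the transition state. As to the position of the saddle point, the blind forecast that the transition state would be central holds: this is a central transition state.

How do the two sides compare in energy? The data set has a 2.1 kcal/mol reaction energy. For the back reaction the climb comes out as a 72.9 kcal/mol reverse barrier above the separate products.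

And how high is the forward climb? The computed answer is a 75.0 kcal/mol barrier above the separate reactants. Against that value, the blind forecast of 78.0 kcal/mol for the barrier lies 3.0 kcal/mol over the calculated value.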